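As drawn in `COC(=O)[C:7]1=[C:8](C2CCC2)[CH2:9][C:5](=O)[O:2][CH2:4]1>>COC(=O)[C:7]([C:8](C1CCC1)=[CH2:9])=[CH2:4].O=[C:5]=[O:2]`, a methyl ester group sits on C7 and a cyclobutyl group sits on C8, and the ring double bond C8-C7 joins these two carbons. The carbonyl carbon of the methyl ester is attached directly to C7, and the cyclobutyl ring is attached to C8 through one of its four carbons. C4 and C9 are methylene carbons with no substituent of their own. C4 stands between C7 and the ring oxygen O2, and C9 stands between C8 and the carbonyl carbon C5. C5 carries a carbonyl oxygen outside the ring and is singly bonded to O2. The reactant is a cyclic ester with a six-membered ring, and its second ester group lies outside that ring. Two ring bonds break in this step: the carbon-carbon bond C9-C5 and the carbon-oxygen bond C4-O2. C5 leaves with both its oxygens as carbon dioxide, and O2-C5 rises to a double bond. In the open carbon chain, C9-C8 rises to a double bond, C7-C4 rises to a double bond, and C8-C7 drops to a single bond. C9 and C4 are now the terminal methylene carbons of a diene.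

We have computed 36 reactions of this reaction's class ourselves and counted them into a card (a summary in numbers, counted over reactions of one class); as drawn, each of them is a retro-hetero-Diels-Alder loss of carbon dioxide from a 3,6-dihydro-2-pyranone to a diene; all of them start from a 3,6-dihydro-2-pyranone with groups at positions 4 and 5. A barrier counts from the minimum at the reactant end of the path; all energies are electronic, at ωB97M-V/def2-TZVP//B3LYP-D3(BJ)/def2-SVP in the gas phase. With 44.0 kcal/mol as their median, eight of ten of the card's barriers fall between 35.6 kcal/mol and 48.6 kcal/mol. For a member left out, the estimate by the others' median lies 3.0 kcal/mol from its calculated barrier on the mean; it comes within two kcal/mol for 58% of the members. Estimated from the other members alone, this reaction's barrier is 44.0 kcal/mol. This reaction's calculated barrier is 43.4 kcal/mol. Against the card's middle eight tenths this barrier lies inside the span. The estimate is 0.6 kcal/mol too high; this miss is smaller than the card's mean error, 3.0 kcal/mol. At the saddle point, eight of ten of the card's reactions show C9-C5 at 1.69 Å to 1.80 Å; estimate 1.72 Å, calculation 1.82 Å; eight of ten of the card's reactions show C4-O2 at 2.17 Å to 2.26 Å; estimate 2.21 Å, calculation 2.17 Å.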